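Two ketenes meet in this case. In `CCC=[C:2]=[O:8]`, C2 is the central ketene carbon: it holds O8 by a double bond, and its other neighbour carries one ethyl group and one hydrogen. In `CC[C:5](C)=[C:3]=O`, C3 is the central ketene carbon, and its neighbour C5 bears a methyl group and an ethyl group. As drawn, from left to right, this step is a [2+2] cycloaddition of two ketenes to a 4-alkylidene beta-lactone (the diketene type). C5-C2 forms and C3-O8 forms. C5-C3 drops to a single bond, and C2-O8 drops to a single bond. The product `CC/C=C1\OC(=O)[C@@]1(C)CC` holds a four-membered ring. Its ring carbonyl group comes from the second ketene, and the ethyl-bearing carbon of the first ketene stays outside the ring.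

How high does the saddle point between these structures stand? And what becomes of that height when the kind of energy, the level or the medium is changed?

To fix a reference, the level is ωB97M-V/def2-TZVP//B3LYP-D3(BJ)/def2-SVP in the gas phase and the energies are given in electronic energy, unless something else is named; a barrier is counted from the separated molecules. The calculation finds a 16.4 kcal/mol barrier in electronic energy above the separated molecules at ωB97M-V/def2-TZVP//B3LYP-D3(BJ)/def2-SVP in the gas phase. The next entry is a 17.9 kcal/mol barrier in electronic energy with zero-point energy above the separated molecules at ωB97M-V/def2-TZVP//B3LYP-D3(BJ)/def2-SVP in the gas phase. On the geometry's own footing, going from electronic energy to electronic energy with zero-point energy at B3LYP-D3(BJ)/def2-SVP in the gas phase raises the barrier, counted from the separated molecules, by 1.5 kcal/mol. Thermal terms enter with a 17.1 kcal/mol barrier in enthalpy above the separated molecules at ωB97M-V/def2-TZVP//B3LYP-D3(BJ)/def2-SVP in the gas phase. The matching step on that same footing is small enough to state plainly: going from electronic energy to enthalpy at B3LYP-D3(BJ)/def2-SVP in the gas phase moves the barrier, counted from the separated molecules, by 0.7 kcal/mol, which counts as about the same.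

Free energy is the next kind, and the saddle point now stands at a 31.1 kcal/mol barrier in free energy (harmonic, 1 atm) above the separated molecules at ωB97M-V/def2-TZVP//B3LYP-D3(BJ)/def2-SVP in the gas phase. For comparison, going from electronic energy to free energy (harmonic, 1 atm) at B3LYP-D3(BJ)/def2-SVP in the gas phase raises the barrier, counted from the separated molecules, by 14.7 kcal/mol. A different treatment of the low modes leads to a 31.6 kcal/mol barrier in free energy (low modes after Grimme, 1 atm) above the separated molecules at ωB97M-V/def2-TZVP//B3LYP-D3(BJ)/def2-SVP in the gas phase. Its counterpart is this: going from electronic energy to free energy (low modes after Grimme, 1 atm) at B3LYP-D3(BJ)/def2-SVP in the gas phase raises the barrier, counted from the separated molecules, by 15.3 kcal/mol.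

The standard state of a free energy for dissolved molecules is the reference concentration at which each species is counted, in place of a reference pressure. On that basis the calculation arrives at a 29.2 kcal/mol barrier in free energy (harmonic, 1 M) above the separated molecules at ωB97M-V/def2-TZVP//B3LYP-D3(BJ)/def2-SVP in the gas phase. With the other treatment of the low modes, the saddle point stands at a 29.7 kcal/mol barrier in free energy (low modes after Grimme, 1 M) above the separated molecules at ωB97M-V/def2-TZVP//B3LYP-D3(BJ)/def2-SVP in the gas phase. The two counterparts run in parallel: going from electronic energy to free energy (harmonic, 1 M) at B3LYP-D3(BJ)/def2-SVP in the gas phase raises the barrier, counted from the separated molecules, by 12.8 kcal/mol, and going from electronic energy to free energy (low modes after Grimme, 1 M) at B3LYP-D3(BJ)/def2-SVP in the gas phase raises the barrier, counted from the separated molecules, by 13.4 kcal/mol.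

Now the electronic energy again, with the structures held fixed and the method changed. On the geometries optimised at B3LYP-D3(BJ)/def2-SVP, the saddle point's and those of the minima on both sides, the barrier in electronic energy above the separated molecules in the gas phase comes to 15.3 kcal/mol at B3LYP-D3(BJ)/def2-SVP, 17.6 kcal/mol at M06-2X/def2-TZVP, 12.0 kcal/mol at PBE0-D3(BJ)/def2-SVP, 18.2 kcal/mol at ωB97X-D/def2-TZVP and 16.4 kcal/mol at ωB97M-V/def2-TZVP. Taken one at a time, in electronic energy in the gas phase, the change from B3LYP-D3(BJ)/def2-SVP to M06-2X/def2-TZVP//B3LYP-D3(BJ)/def2-SVP raises the barrier, counted from the separated molecules, by 2.3 kcal/mol. Likewise, in electronic energy in the gas phase, the change from B3LYP-D3(BJ)/def2-SVP to ωB97X-D/def2-TZVP//B3LYP-D3(BJ)/def2-SVP raises the barrier, counted from the separated molecules, by 2.9 kcal/mol. In the opposite sense, in electronic energy in the gas phase, the change from B3LYP-D3(BJ)/def2-SVP to PBE0-D3(BJ)/def2-SVP//B3LYP-D3(BJ)/def2-SVP lowers the barrier, counted from the separated molecules, by 3.3 kcal/mol.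

There remains the surrounding medium, treated as a continuum around the saddle point and around the separated molecules. For the medium of low polarity, going from the gas phase to a conductor-like polarizable continuum model of toluene at B3LYP-D3(BJ)/def2-SVP, in electronic energy, lowers the barrier, counted from the separated molecules, by 2.9 kcal/mol, and going from the gas phase to the SMD (solvation model based on density) continuum model of toluene at B3LYP-D3(BJ)/def2-SVP, in electronic energy, lowers the barrier, counted from the separated molecules, by 1.5 kcal/mol. For the other medium, going from the gas phase to a conductor-like polarizable continuum model of acetonitrile at B3LYP-D3(BJ)/def2-SVP, in electronic energy, lowers the barrier, counted from the separated molecules, by 5.5 kcal/mol, and going from the gas phase to the SMD (solvation model based on density) continuum model of acetonitrile at B3LYP-D3(BJ)/def2-SVP, in electronic energy, lowers the barrier, counted from the separated molecules, by 5.0 kcal/mol.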